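Here is the reaction, `COC/[CH:5]=[S+:4]/[O-:9].C[C:7]#[C:8]c1ccoc1>>COC[C@H:5]1[S:4][O:9][C:8](c2ccoc2)=[C:7]1C`, and the bonds you have to make in it are C5-C7 and O9-C8. C5-S4 drops to a single bond, and C7-C8, a triple bond on the left, is a double bond on the right. Now count the ring in the product: C5, S4, O9, C8 and C7, five atoms, with the methyl group on C7 and the methoxymethyl group on C5. As drawn, from left to right, this step is a 1,3-dipolar cycloaddition of a sulfine (a thiocarbonyl oxide) to an alkyne.

So what do we ask? How high is the barrier of this step? And when somebody quotes you that barrier, which number are you being handed? Does it change with the kind of energy you count, with the level of theory on the same geometries, with the medium? Let us fix a starting point. What follows is electronic energy at ωB97M-V/def2-TZVP on geometries from B3LYP-D3(BJ)/def2-SVP in the gas phase wherever nothing else is named, with each barrier counted from the separated molecules.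

How high, then? For this saddle point the calculation finds a barrier in electronic energy above the separated molecules at ωB97M-V/def2-TZVP//B3LYP-D3(BJ)/def2-SVP in the gas phase that comes to 23.3 kcal/mol. Now walk through the kinds of energy, starting from this bare electronic energy. Next in line stands a barrier in electronic energy with zero-point energy above the separated molecules at ωB97M-V/def2-TZVP//B3LYP-D3(BJ)/def2-SVP in the gas phase that comes to 24.4 kcal/mol. What about the enthalpy? You get a barrier in enthalpy above the separated molecules at ωB97M-V/def2-TZVP//B3LYP-D3(BJ)/def2-SVP in the gas phase that comes to 23.9 kcal/mol.

Before the next number, one definition. The quantity of activation that enters the rate constant is the thermal cost of carrying the starting molecules, in their standard state, up to the saddle point. With harmonic vibrations you read a barrier in free energy (harmonic, 1 atm) above the separated molecules at ωB97M-V/def2-TZVP//B3LYP-D3(BJ)/def2-SVP in the gas phase that comes to 37.8 kcal/mol. Treat the low modes separately and the same saddle point stands at a barrier in free energy (low modes after Grimme, 1 atm) above the separated molecules at ωB97M-V/def2-TZVP//B3LYP-D3(BJ)/def2-SVP in the gas phase that comes to 38.5 kcal/mol. Then switch the standard state. The harmonic treatment now gives a barrier in free energy (harmonic, 1 M) above the separated molecules at ωB97M-V/def2-TZVP//B3LYP-D3(BJ)/def2-SVP in the gas phase that comes to 35.9 kcal/mol. The low-mode treatment gives a barrier in free energy (low modes after Grimme, 1 M) above the separated molecules at ωB97M-V/def2-TZVP//B3LYP-D3(BJ)/def2-SVP in the gas phase that comes to 36.7 kcal/mol.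

Now hold the geometries still and change only the method. What does that do to the number? The barrier in electronic energy above the separated molecules in the gas phase, always with the saddle point and the minima on both sides as optimised at B3LYP-D3(BJ)/def2-SVP, comes to 12.0 kcal/mol at B3LYP-D3(BJ)/def2-SVP, 20.6 kcal/mol at B3LYP/6-31G(d), 11.9 kcal/mol at B3LYP-D3(BJ)/6-31G(d) and 23.3 kcal/mol at ωB97M-V/def2-TZVP. You can set these beside the level that produced the geometries. Set against B3LYP-D3(BJ)/def2-SVP, B3LYP/6-31G(d)//B3LYP-D3(BJ)/def2-SVP raises the barrier, counted from the separated molecules, by 8.6 kcal/mol, both in electronic energy in the gas phase. Beside it stands a second comparison: set against B3LYP-D3(BJ)/def2-SVP, B3LYP-D3(BJ)/6-31G(d)//B3LYP-D3(BJ)/def2-SVP moves the barrier, counted from the separated molecules, by 0.2 kcal/mol, which counts as about the same, both in electronic energy in the gas phase.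

One thing remains, the medium. Take the first solvent, with two continuum models. Going from the gas phase to a conductor-like polarizable continuum model of acetonitrile at B3LYP-D3(BJ)/def2-SVP, in electronic energy, raises the barrier, counted from the separated molecules, by 2.4 kcal/mol. Going from the gas phase to the SMD (solvation model based on density) continuum model of acetonitrile at B3LYP-D3(BJ)/def2-SVP, in electronic energy, raises the barrier, counted from the separated molecules, by 2.6 kcal/mol. And the second solvent? Going from the gas phase to a conductor-like polarizable continuum model of toluene at B3LYP-D3(BJ)/def2-SVP, in electronic energy, raises the barrier, counted from the separated molecules, by 1.4 kcal/mol. Going from the gas phase to the SMD (solvation model based on density) continuum model of toluene at B3LYP-D3(BJ)/def2-SVP, in electronic energy, raises the barrier, counted from the separated molecules, by 2.1 kcal/mol.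

Where does the step lead? The path shows a reaction energy in electronic energy between the minima at the two ends of the path at B3LYP-D3(BJ)/def2-SVP in the gas phase that comes to -53.2 kcal/mol. The path has a reaction energy in electronic energy between the minima at the two ends of the path at ωB97M-V/def2-TZVP//B3LYP-D3(BJ)/def2-SVP in the gas phase that comes to -44.8 kcal/mol.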